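`C/[N:3]=[N+:4](\C)[N-:5]c1ccc(Br)cc1.[CH:9]#[CH:2]>>C[N:3]1[N:4](C)[N:5](c2ccc(Br)cc2)[CH:2]=[CH:9]1`

`C/[N:3]=[N+:4](\C)[N-:5]C(=O)C(F)(F)F.[CH:9]#[CH:2]>>C[N:3]1[N:4](C)[N:5](C(=O)C(F)(F)F)[CH:2]=[CH:9]1`

As drawn, from left to right, either reaction is a 1,3-dipolar cycloaddition of an azimine to an alkyne.

What stays the same in both reactions is the alkyne, acetylene, and the three-nitrogen chain of the azimine. In that chain N3 carries a methyl group and is drawn with a double bond to N4; N4 carries a second methyl group and the formal positive charge; N5 carries the formal negative charge and is joined to N4 by a single bond. Acetylene brings C9 and C2, each with one hydrogen, linked by a triple bond. In both reactions two bonds form, N3-C9 and N5-C2, and no bond is drawn as breaking. N3-N4 drops to a single bond, and C9-C2 drops to a double bond. The one group that is changed sits on N5, an atom that gains a bond in the reaction. In the 4-bromophenyl member N5 is bonded to a carbon of a benzene ring that has bromine at the opposite ring position; in the trifluoroacetyl member N5 is bonded to the carbonyl carbon of an acyl group that ends in a trifluoromethyl group. Each product is a five-membered ring without formal charges, joined as N3, N4, N5, C2, C9, which keeps both methyl groups and holds the changed group on N5.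

The numbers compared are electronic energies in the gas phase; no lower barrier is named where the two lie within 1.0 kcal/mol; the energies at both levels rest on the geometries optimised at B3LYP-D3(BJ)/def2-SVP; both members' barriers are counted from the separated molecules. For the 4-bromophenyl member the barrier at B3LYP-D3(BJ)/def2-SVP is 12.9 kcal/mol, for the trifluoroacetyl member it is 6.5 kcal/mol; the trifluoroacetyl member's is the lower by 6.4 kcal/mol. The barriers at B3LYP-D3(BJ)/def2-TZVP are 16.4 kcal/mol for the 4-bromophenyl member and 11.6 kcal/mol for the trifluoroacetyl member; the trifluoroacetyl member's is the lower by 4.8 kcal/mol. The 4-bromophenyl member's barrier moves by +3.5 kcal/mol from B3LYP-D3(BJ)/def2-SVP to B3LYP-D3(BJ)/def2-TZVP, the trifluoroacetyl member's by +5.1 kcal/mol; the trifluoroacetyl member's barrier less the 4-bromophenyl member's makes a gap of -6.4 kcal/mol before the change and of -4.8 kcal/mol after, a move of 1.6 kcal/mol. Among 532 counted pairs that 359 reactions of the class form, a barrier's move has a median size of 5.1 kcal/mol, a gap's move one of 0.6 kcal/mol, and eight of ten gaps move by no more than 1.4 kcal/mol; among the 355 pairs with a called gap at B3LYP-D3(BJ)/def2-SVP the order is the same at B3LYP-D3(BJ)/def2-TZVP for 311, the other way round for none and too close to call for 44; the count takes in this pair too. As for a further pair of this class, take the gap at B3LYP-D3(BJ)/def2-SVP as the estimate of the gap at B3LYP-D3(BJ)/def2-TZVP, usually to within 1.4 kcal/mol; the barriers themselves move at least twice as far: 5.1 kcal/mol in the median against 0.6 kcal/mol; these numbers are on the change of level alone, not on how true either level is. With 1.6 kcal/mol, the move of this pair's gap lies beyond the allowance of 1.4 kcal/mol; and the order stands: the lower barrier is the trifluoroacetyl member's at B3LYP-D3(BJ)/def2-SVP and at B3LYP-D3(BJ)/def2-TZVP.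

How often such an estimate holds was counted on some computed cases of the class; for further cases it may hold less often.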